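`CC(C)CC[C@:9]1([Cl:8])[N:3]=[N:2]1`

Notes to self, starting from the structures as drawn. C9 carries a chlorine atom, Cl8, and an open alkyl chain, and it is bonded to both nitrogens, N2 and N3, while neither nitrogen bears any group beyond the ring: `CC(C)CC[C@:9]1([Cl:8])[N:3]=[N:2]1>>CC(C)CC[C:9][Cl:8].[N:3]#[N:2]`. As drawn, from left to right, this step is a loss of dinitrogen from a diazirine to a carbene.

The reactant, `CC(C)CC[C:9]1([Cl:8])[N:3]=[N:2]1`, holds a three-membered ring of one carbon and two nitrogens, with a double bond between the nitrogens. C9 is the ring carbon and has no hydrogen: its four bonds go to N2, N3, Cl8 and the chain. Reading the chain outward from C9, there are two methylene groups in a row, then a carbon with one hydrogen and two methyl groups. The carbon attached directly to C9 is therefore a plain methylene, and the branch point has both methylene groups between it and C9. The chain holds no heteroatom and no multiple bond, and Cl8 is the one heteroatom outside the ring.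

Two bonds break in this step: C9-N3 and C9-N2. Those are the two ring bonds to carbon, and no bond forms between atoms that were apart in the reactant. The N3-N2 bond, drawn double in the ring, is drawn triple in `N#N`, a separate molecule. The other product, `CC(C)CC[C:9][Cl:8]`, has no ring: C9 now bears Cl8 and the chain and nothing else, a carbon with two bonds as drawn.

Geometries from B3LYP-D3(BJ)/def2-SVP; on them electronic energies in the gas phase, barriers from the reactant at its lowest located minimum. 35.9 kcal/mol at B3LYP/def2-SVP, 35.8 kcal/mol at B3LYP-D3(BJ)/def2-SVP: this step's barrier moves by -0.1 kcal/mol between the two. For that change the class's median is -0.2 kcal/mol over 56 steps computed alike; eight of ten lie between -0.9 kcal/mol and +0.7 kcal/mol; this step lies inside that span. A small median move, -0.2 kcal/mol: what counts on a next step of this class computed alike is the allowance, 0.9 kcal/mol around the barrier at B3LYP/def2-SVP with the median added: it held in eight of ten or more of these steps. On this step itself 35.9 kcal/mol with the median added gives 35.7 kcal/mol, 0.1 kcal/mol from the 35.8 kcal/mol at B3LYP-D3(BJ)/def2-SVP: within that allowance; with nothing added the two barriers lie 0.1 kcal/mol apart; this step is itself among the 56 steps counted.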